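Notes to self, the step as drawn: `[Cl:7][C:8][Cl:2].O=C(C(F)(F)F)[C:3]#[C:1]c1ccccc1>>O=C(C(F)(F)F)[C:3]1=[C:1](c2ccccc2)[C@:8]1([Cl:7])[Cl:2]`. Reacting atoms and what they carry: C8 has two chlorines, Cl7 and Cl2, and no other substituent; C3 carries a trifluoroacetyl group, which is a carbonyl carbon with a trifluoromethyl group on it; C1 carries a phenyl ring. As drawn, from left to right, this step is an addition of a singlet carbene to an alkyne (a cyclopropene forms).

Left side, two separate molecules. The carbene is dichlorocarbene: C8 has two bonds, both to chlorine, and no hydrogen. The other molecule is an alkyne whose two ends carry different groups. C3 and C1 are joined by a triple bond, and each has one further bond, C3 to the carbonyl carbon and C1 to the phenyl ipso carbon.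

Right side, one molecule, containing every atom of the two on the left. It has a three-membered ring. New on this side are C8-C3 and C8-C1, which give C8 four bonds, two to chlorine and two to carbon. The drawing shows no bond gone. C3-C1 is drawn triple on the left and double on the right, and it is now a ring bond. C3 and C1 each have three neighbours in the product. The carbonyl carbon hangs directly off the ring at C3, with the trifluoromethyl group one atom further out. The phenyl ring is attached directly at C1. No ring atom bears a hydrogen.

Each reaction energy is taken between the separate, relaxed molecules of the two sides; both levels are run on one set of geometries, from B3LYP-D3(BJ)/def2-SVP; all energies are electronic energies in the gas phase. The reaction energy of this step is -73.8 kcal/mol at B3LYP-D3(BJ)/def2-SVP, -68.4 kcal/mol at ωB97M-V/def2-TZVP, a shift of +5.4 kcal/mol. Among the 239 steps counted for this class, the shift has a median of +6.1 kcal/mol, eight of ten from +5.0 kcal/mol to +7.3 kcal/mol; this step is among those counted and lies inside that span. For a further step of this class, the estimate of the reaction energy at ωB97M-V/def2-TZVP is the value at B3LYP-D3(BJ)/def2-SVP plus 6.1 kcal/mol, allowing 1.2 kcal/mol, that span's farthest reach from its median; what the margin covers is the shift's spread among the counted steps, not the error of either level. This step by the rule: -73.8 kcal/mol plus 6.1 kcal/mol comes to -67.7 kcal/mol; the value computed at ωB97M-V/def2-TZVP is -68.4 kcal/mol; the difference, 0.7 kcal/mol, is inside the margin.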